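In `C[NH:9][C:1](=O)[N:6]=[CH2:3]>>C[NH:9][CH2:3][N:6]=[C:1]=O` the bond to make is C3-N9 and the bond to break is N9-C1. The steps of one class all share one pattern of changing bonds between the same elements; in this step a carbon-nitrogen bond forms, a carbon-nitrogen bond breaks, a carbon-nitrogen single bond becomes a double bond and a carbon-nitrogen double bond becomes a single bond; the members are steps that start from one molecule, taken from a public data set and computed anew. The sorting looks at the changing bonds and at which of them share an atom, at nothing beyond in the molecule; the members hold up to 10 non-hydrogen atoms.

What is the reactant? It is one open chain, and the step starts from this one molecule and ends in one molecule, with no partner. At one end stands the methylene carbon C3, which bears two hydrogens and is double-bonded to N6. N6 is singly bonded to the carbonyl carbon C1. C1 carries a double-bonded oxygen and is singly bonded to N9. N9 bears one hydrogen and a methyl group.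

What happens to the reacting atoms? N9 leaves C1 and attaches to C3. C3-N6 drops to a single bond. N6-C1 rises to a double bond. At the saddle point the reacting atoms C1, N6, C3 and N9 form a ring of four atoms.

What is new in the product? `C[NH:9][CH2:3][N:6]=[C:1]=O` is an isocyanate: C1 bears two double bonds, one to N6 and one to oxygen, and C3 now bears N9 and N6 through single bonds.

Both barriers are electronic energies in the gas phase, counted from the minimum at the reactant end of the path, on geometries from B3LYP-D3(BJ)/def2-SVP.

49.6 kcal/mol at B3LYP-D3(BJ)/def2-SVP, 49.7 kcal/mol at ωB97M-V/def2-TZVP: this step's barrier moves by +0.1 kcal/mol between the two. The 116 steps of its class computed alike show -1.3 kcal/mol in the median for that change, eight of ten between -3.4 kcal/mol and +0.4 kcal/mol: this step lies inside that span. A median move of -1.3 kcal/mol is less than the scatter around it: the allowance counts for more than the median; for a next step computed alike expect the barrier at ωB97M-V/def2-TZVP within 2.1 kcal/mol of its barrier at B3LYP-D3(BJ)/def2-SVP plus the class's median: it held in eight of ten or more of these steps. For this step the sum of 49.6 kcal/mol and the median is 48.3 kcal/mol; the barrier at ωB97M-V/def2-TZVP is 49.7 kcal/mol, 1.4 kcal/mol away, within the allowance; without the median the distance is 0.1 kcal/mol; for this one step adding the median widens the miss. This step is one of the 116 steps counted.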